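You keep saying "the barrier" of this step, but how high is it, and which number do you mean?

Let's start from the step as drawn: `CC[C:4](C)=[N+:7]=[N-:1].COCC[C:2]#[CH:6]>>CC[C@:4]1(C)[N:7]=[N:1][C:2](CCOC)=[CH:6]1`. In the first molecule, C4 carries an ethyl group and a methyl group, and it is double-bonded to N7, which is bonded to the terminal N1. The second molecule is a terminal alkyne: C6 bears a hydrogen, and C2 bears a methoxyethyl chain. C4-C6 and N1-C2 are the bonds that form, so C4, N7, N1, C2 and C6 close a ring of five atoms. C2-C6 drops from a triple to a double bond, C4-N7 drops to a single bond, and C4 ends up with four single bonds.

As drawn, from left to right, this step is a 1,3-dipolar cycloaddition of a diazo compound to an alkyne.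

Now, what might one predict from the drawing alone? The forecaster reasoned that the step would rest on the highest occupied orbital of the diazo partner feeding the lowest unoccupied orbital of the alkyne. It expected the two alkyl groups on C4 to raise that occupied orbital and to lower the barrier. It also expected the new quaternary centre and the unactivated alkyne to push the barrier back up. For the overall energy, the forecaster reasoned that two pi bonds would be traded for two new sigma bonds. It expected the diazo group to lose its zwitterionic character and the step to end in a large net release of energy.

Next we need a convention for the numbers: energies are given in electronic energy at ωB97M-V/def2-TZVP//B3LYP-D3(BJ)/def2-SVP in the gas phase and a barrier is counted from the separated molecules, unless something else is named.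

For this saddle point, the calculation gives a barrier of 14.5 kcal/mol above the separated molecules, in electronic energy at ωB97M-V/def2-TZVP//B3LYP-D3(BJ)/def2-SVP in the gas phase. The blind forecast of 19.0 kcal/mol for the barrier in electronic energy above the separated molecules at ωB97M-V/def2-TZVP//B3LYP-D3(BJ)/def2-SVP in the gas phase came out 4.5 kcal/mol too high.

Now for the method: level after level on the same structures (the saddle point and the minima on both sides, from B3LYP-D3(BJ)/def2-SVP), the barrier in electronic energy above the separated molecules in the gas phase reads 10.9 kcal/mol at B3LYP-D3(BJ)/def2-SVP, 14.0 kcal/mol at M06-2X/6-311+G(d,p), 14.4 kcal/mol at ωB97X-D/6-311+G(d,p), 13.8 kcal/mol at ωB97X-D/def2-SVP and 14.5 kcal/mol at ωB97M-V/def2-TZVP.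

A useful reference is the method that supplied the geometries. In electronic energy in the gas phase, the change from B3LYP-D3(BJ)/def2-SVP to M06-2X/6-311+G(d,p)//B3LYP-D3(BJ)/def2-SVP raises the barrier, counted from the separated molecules, by 3.1 kcal/mol. Turning to a second method, in electronic energy in the gas phase, the change from B3LYP-D3(BJ)/def2-SVP to ωB97X-D/6-311+G(d,p)//B3LYP-D3(BJ)/def2-SVP raises the barrier, counted from the separated molecules, by 3.5 kcal/mol. The third comparison remains: in electronic energy in the gas phase, the change from B3LYP-D3(BJ)/def2-SVP to ωB97X-D/def2-SVP//B3LYP-D3(BJ)/def2-SVP raises the barrier, counted from the separated molecules, by 2.9 kcal/mol.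

Finally, where does the step lead? It leads to the five-membered ring `CC[C@@]1(C)C=C(CCOC)N=N1`. The path has a -51.4 kcal/mol reaction energy between the minima at the two ends of the path, in electronic energy at B3LYP-D3(BJ)/def2-SVP in the gas phase. It also has a -55.7 kcal/mol reaction energy between the minima at the two ends of the path, in electronic energy at ωB97M-V/def2-TZVP//B3LYP-D3(BJ)/def2-SVP in the gas phase. The step shows a -58.6 kcal/mol reaction energy between the separate, relaxed molecules of the two sides, in electronic energy at ωB97M-V/def2-TZVP//B3LYP-D3(BJ)/def2-SVP in the gas phase. The blind forecast of -48.0 kcal/mol for the reaction energy in electronic energy between the separate, relaxed molecules of the two sides at ωB97M-V/def2-TZVP//B3LYP-D3(BJ)/def2-SVP in the gas phase came out 10.6 kcal/mol too high.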